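The forecaster could see the two drawn molecules, the product, and the bonds that change. No energy, no length and no bond order was at hand.

What do the drawings show? Partner A is `[CH2:6]=[CH:7][C:3](=[CH2:4])S(C)(=O)=O`, which bears C3, C4, C6 and C7, and partner B is `O=C/[CH:8]=[CH:2]/Cl`, which bears C2 and C8. C3 bears the methylsulfonyl group, C8 the aldehyde group and C2 the chlorine. C6-C8 forms and C4-C2 forms, so a ring closes. C7-C3 rises to a double bond, while C6-C7, C3-C4 and C8-C2 each drop to a single bond. The reacting atoms form a ring of six at the transition state, which is endo, with the four-carbon unit s-cis.

How high would the barrier be? The forecaster reasoned that the sulfonyl group leaves one partner poor in electrons, and that the aldehyde and the chlorine do the same to the other. It reasoned that neither has a raised occupied orbital to meet the other's lowered empty one. Such a mismatch should push the barrier above that of a plain diene adding to an acrolein-type partner.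

Which new bond would be tighter? The forecaster thought C6 the richer terminus, remote from the sulfonyl group. It expected the carbonyl lying over the diene to pull C6-C8 tighter. It expected the chlorine on C2 to keep the C4-C2 contact longer.

Where along the path would the saddle point sit? The forecaster judged that both new bonds would still be well beyond their final lengths, and that the diene would be only partly flattened toward the product. It expected a central transition state.

Now the geometry. The optimised saddle point has a single imaginary frequency of 458i cm-1, and it shows C6-C8 measuring 2.46 Å at the transition state. On this contact, the forecast of 2.15 Å for C6-C8 came out 0.31 Å too short.

The other contact comes next: the same structure has C4-C2 measuring 2.11 Å. The forecast of 2.40 Å for C4-C2 came out 0.29 Å too long.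

How does the vibration divide between the two? In the calculation, of the stretching of the two forming bonds in the imaginary mode, C4-C2 makes up 71%.

What does the climb cost? A convention is needed for that: the level is ωB97M-V/def2-TZVP//B3LYP-D3(BJ)/def2-SVP in the gas phase and the energies are given in electronic energy, unless something else is named; a barrier is counted from the separated molecules. With the geometries fixed, keeping the structures of the saddle point and of the minima on both sides as B3LYP-D3(BJ)/def2-SVP gave them, the barrier in electronic energy above the separated molecules in the gas phase is 7.8 kcal/mol at B3LYP-D3(BJ)/def2-SVP, 6.4 kcal/mol at PBE0-D3(BJ)/def2-SVP, 10.3 kcal/mol at PBE0-D3(BJ)/def2-TZVP, 14.6 kcal/mol at ωB97X-D/6-311+G(d,p) and 15.4 kcal/mol at ωB97M-V/def2-TZVP. For the height, the blind forecast of 22.0 kcal/mol for the barrier in electronic energy above the separated molecules at ωB97M-V/def2-TZVP//B3LYP-D3(BJ)/def2-SVP in the gas phase came out 6.6 kcal/mol too high.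

How far have the bonds come? One definition beforehand: by bond order is meant the Wiberg bond order in the IAO basis, by charge the IAO charge, at B3LYP-D3(BJ)/def2-SVP. By this count, C6-C8 has covered 25% of the way to its product bond order at the transition state, and C4-C2 has covered 42% of the way to its product bond order. Computed over both, on average the two forming bonds stand at 34% of their change in bond order. As to the place of the saddle point on the path, the blind forecast that the transition state would be central does not hold: this is an early transition state.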